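What happens in `C[C:9](C)=[NH:8].[H]/N=[CH:5]\[NH:3]C>>[H]/N=[CH:5]\[NH:8][C:9](C)(C)[NH:3]C`, how high is the barrier, and what does the transition state look like?

Looking at these structures, a forecaster thought that a cyclic four-atom transition state would have poorly aligned orbitals and that this should push the barrier up. Let us follow that thought patiently, but name the molecules now. Partner A is `C[C:9](C)=[NH:8]`, which bears N8 and C9, and partner B is `[H]/N=[CH:5]\[NH:3]C`, which bears N3 and C5. Read the drawing with care. N3 sits on C5, and C5 also bears a second nitrogen through a double bond. C9 carries two methyl groups and a double bond to N8. In the product N3 stands on C9 and N8 stands on C5, and no hydrogen changes its place. So N3-C9 forms, C5-N8 forms, N3-C5 breaks and C9-N8 drops to a single bond. The atoms N3, C5, N8 and C9 make up the ring of the transition state.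

The forecaster argued that the polarity of the pair should ease the exchange. It thought that N8 should use its lone pair to attack an electrophilic C5. The forecaster expected C9 to become electrophilic only once N8 had started to bond, and N3 should then reach for it. The forecaster expected C5-N8 to be short at the transition state and N3-C9 to be still long. The two methyl groups on C9 should hinder N3 and push the barrier up further. The forecaster guessed a figure for the barrier and a length for each new bond. The forecaster concluded that the transition state would stand midway between complex and product and would be central.

Now to the calculation, and take it slowly, one bond at a time. Begin with N3-C9, which appears in the calculation with an N3-C9 distance of 1.46 Å at the product end of the path. Back at the transition state, the optimised structure has an N3-C9 distance of 1.73 Å at the transition state, and the forecast of 2.15 Å for N3-C9 is 0.42 Å longer than the calculated value. The other new bond is C5-N8, computed with a C5-N8 distance of 1.38 Å at the product end of the path. At the transition state the geometry shows a C5-N8 distance of 1.95 Å at the transition state, and the forecast of 1.75 Å for C5-N8 is 0.20 Å shorter than the calculated value. That leaves N3-C5, with an N3-C5 distance of 1.36 Å at the reactant end of the path and an N3-C5 distance of 1.60 Å at the transition state.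

How high, then, is the climb to this geometry? Unless something else is named, an energy here is an electronic energy at B3LYP-D3(BJ)/def2-SVP in the gas phase, and a barrier is counted from the complex of the two partners. The calculation gives a barrier in electronic energy above the complex of the two partners at B3LYP-D3(BJ)/def2-SVP in the gas phase that comes to 59.3 kcal/mol. The blind forecast of 34.0 kcal/mol for the barrier in electronic energy above the complex of the two partners at B3LYP-D3(BJ)/def2-SVP in the gas phase lies 25.3 kcal/mol under the calculated value. The step as a whole comes with a reaction energy of -5.4 kcal/mol in electronic energy between the minima at the two ends of the path at B3LYP-D3(BJ)/def2-SVP in the gas phase.

Ask next what bending each molecule costs. The electronic distortion energy of partner A at B3LYP-D3(BJ)/def2-SVP in the gas phase, 20.3 kcal/mol, is smaller than that of partner B, 28.9 kcal/mol. Next comes an electronic interaction energy of 1.7 kcal/mol between the two distorted partners at the transition state at B3LYP-D3(BJ)/def2-SVP in the gas phase. And the frontier orbitals? The gap from the HOMO of partner A to the LUMO of partner B, 8.1 eV, is larger than the gap from the HOMO of partner B to the LUMO of partner A, 6.4 eV.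

For the electrons we need a convention: the charges are IAO charges and the bond orders are of Wiberg's kind, in the IAO basis. Between the two molecules, partner A has taken up 0.12 e of charge at the transition state, and partner B has given up 0.12 e of charge at the transition state. Now the bond orders, one pair after another. The two new bonds show an N3-C9 bond order of 0.62 at the transition state and a C5-N8 bond order of 0.43. The two bonds already present in the partners show an N3-C5 bond order of 0.77 and a C9-N8 bond order of 1.22.

How far has each change come? N3-C9 has made 63% of its change in bond order, and C5-N8 has made 37% of its change in bond order. N3-C5 has made 37% of its change in bond order, and at the transition state, N3-C5 and C5-N8 are about equally far along. The path has a single stage, and along the path C5-N8 and N3-C5 change together. On average the three forming and breaking bonds stand at 45% of their change in bond order at the transition state, with a synchronicity of 0.81 at the transition state.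

So what does the transition state look like? The blind forecast that the transition state would be central holds: this is a central transition state.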